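`C[B:5](C)[O:7][CH:1]=[CH2:8].Fc1cccc([CH:6]=[O:3])c1`

C8-C6 and B5-O3 are the bonds to be made and O7-B5 is the bond to be broken in `C[B:5](C)[O:7][CH:1]=[CH2:8].Fc1cccc([CH:6]=[O:3])c1>>C[B:5](C)[O:3][C@H:6](c1cccc(F)c1)[CH2:8][CH:1]=[O:7]`. The step drawn here, read from left to right, is an aldol addition of a boron enolate to an aldehyde over a ring of six in which boron passes from the enolate's oxygen to the aldehyde's.

On the left stand two molecules. The enolate `C[B:5](C)[O:7][CH:1]=[CH2:8]` has a boron atom, B5, bonded to two methyl groups and to O7. O7 is bonded to C1, which carries one hydrogen and is double-bonded to C8, a methylene end. The aldehyde `Fc1cccc([CH:6]=[O:3])c1` has C6 double-bonded to O3. C6 also carries one hydrogen and a benzene ring, and that ring bears a fluorine, with one ring carbon between the carbon attached to C6 and the carbon attached to fluorine.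

On the right stands a single molecule, `C[B:5](C)[O:3][C@H:6](c1cccc(F)c1)[CH2:8][CH:1]=[O:7]`. The new bond C8-C6 makes C8 a methylene link between C6 and C1. C8-C1 drops to a single bond, and C1-O7 rises to a double bond, which gives the product an aldehyde group at C1. O3-C6 drops to a single bond. The new bond B5-O3 joins boron to the oxygen on C6, and O7-B5 is lost, which leaves O7 bonded to C1 alone. C6 in the product carries four different groups: hydrogen, O3, C8 and the fluorinated benzene ring. It is drawn with one defined configuration.

The energies are electronic, in the gas phase; each reaction energy is taken between the separate, relaxed molecules of the two sides; one set of geometries, optimised at B3LYP-D3(BJ)/def2-SVP, serves both levels. At M06-2X/def2-TZVP this step's reaction energy is -23.4 kcal/mol; at ωB97M-V/def2-TZVP it is -24.8 kcal/mol: the reaction energy shifts by -1.4 kcal/mol. Over 70 counted steps of this class, the median shift is -0.8 kcal/mol and eight of ten fall between -1.3 kcal/mol and -0.2 kcal/mol; among those counted, this step lies under that span. Given a further step of the class, the estimate of the reaction energy at ωB97M-V/def2-TZVP is the value at M06-2X/def2-TZVP less 0.8 kcal/mol, usually to within 0.6 kcal/mol, that span's farthest reach from its median; that margin is on the change of level alone; the margin, 0.6 kcal/mol, is more than half of the median's 0.8 kcal/mol: the rule tells which way the reaction energy shifts rather than by how much. For this step the rule yields -23.4 kcal/mol less 0.8 kcal/mol, that is -24.2 kcal/mol, where ωB97M-V/def2-TZVP gives -24.8 kcal/mol, 0.6 kcal/mol away, inside the margin; taken over unchanged, the value at M06-2X/def2-TZVP would lie 1.4 kcal/mol from the one at ωB97M-V/def2-TZVP; since the margin is the span's longer side, a step beyond the end nearer the median can still lie inside it.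

How often such an estimate holds was counted on some computed cases of the class; for further cases it may hold less often.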